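The reactant `CCC[C:4]1=[C:3](Cl)[CH2:2][O:1][C:7](=O)[CH2:9]1` carries two substituents on its carbon-carbon double bond: a propyl group on C4 and a chlorine atom on C3. Both of these alkene carbons belong to a six-membered ring, whose remaining members are C2, O1, C7 and C9. C2 is a methylene carbon that stands between C3 and the ring oxygen O1. C9 is a second methylene carbon, and it stands between C4 and C7. C7 is the carbonyl carbon: it bears an exocyclic oxygen atom through a double bond, and it is singly bonded to O1 and to C9. The propyl chain is attached to C4 through its own methylene carbon and runs out unbranched to a terminal methyl group. C2 and C9 each carry two hydrogen atoms and bear no other substituent. The step as drawn is `CCC[C:4]1=[C:3](Cl)[CH2:2][O:1][C:7](=O)[CH2:9]1>>CCC[C:4]([C:3](Cl)=[CH2:2])=[CH2:9].O=[C:7]=[O:1]`. As drawn, from left to right, this step is a retro-hetero-Diels-Alder loss of carbon dioxide from a 3,6-dihydro-2-pyranone to a diene. Two bonds break, both of them in the ring: C9-C7 and C2-O1. The break at C9-C7 detaches the carbonyl carbon from C9, and the break at C2-O1 detaches the ring oxygen from C2. Of the six ring atoms, four carbons stay connected as an open chain and two atoms leave with the exocyclic oxygen. The departing unit is carbon dioxide `O=[C:7]=[O:1]`, in which O1-C7 rises to a double bond. The bond from C7 to the exocyclic oxygen is drawn as a double bond on both sides of the reaction. The open chain of C2, C3, C4 and C9 is the diene `[CH2:2]=[C:3](Cl)[C:4](=[CH2:9])CCC`. In this chain C3-C2 rises to a double bond, C9-C4 rises to a double bond, and C4-C3 drops to a single bond. The chlorine atom stays on C3 and the propyl group stays on C4, so both substituents stand on the inner carbons of the diene, and C2 and C9 are its two methylene ends. The bond to chlorine and the bonds of the propyl chain are the same in reactant and product.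

How far a bond has come means the share that it has made of its change in Wiberg bond order between the path's two ends; energies are electronic, at B3LYP-D3(BJ)/def2-SVP, in the gas phase, counted from the minimum at the reactant end of the path. This step's barrier is 39.6 kcal/mol and its reaction energy +0.2 kcal/mol. At the saddle point C9-C7 measures 1.75 Å (bond order 0.64) and C2-O1 measures 2.20 Å (bond order 0.28). On the mean the two breaking bonds have come 52% of their way at the saddle point; the 409 steps of its class computed alike show a median of 53%, eight of ten between 50% and 56%: this step lies inside that span. These steps split at their median reaction energy, -0.4 kcal/mol: the half with the lower reaction energies has its saddle points at a median of 53%, the other half at 54%: within a point of each other: in this class the two halves do not part; this step is of the half with the higher reaction energies. Beside two other classes computed alike, from the most downhill on, each with its median reaction energy and the median of how far the bonds have come at its saddle points: a 1,3-dipolar cycloaddition of a nitrile ylide to an alkyne, 46 steps: -91.5 kcal/mol, 16%; a Claisen-type [3,3]-sigmatropic rearrangement of an allyl vinyl or allyl aryl ether, sulfide or amine, 2,117 steps: -16.3 kcal/mol, 44%; this step's class, 409 steps: -0.4 kcal/mol, 53%. In 0 of every 100 steps of this step's class the bond that stands in C9-C7's place is further along at the saddle point than the one in C2-O1's, in 100 the other way round; in 0 the two are level or no call can be made; in this step C2-O1 is the further along. Eight of ten or more of the steps of this step's class keep within 3 points of its median; allow for as much on a next step of the class.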